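`C1CC1C[C:2](=[O:3])[CH2:9][SiH3:7]>>C1CC1C[C:2]([O:3][SiH3:7])=[CH2:9]` and `COC(=O)CC[C:2](=[O:3])[CH2:9][SiH3:7]>>COC(=O)CC[C:2]([O:3][SiH3:7])=[CH2:9]`.

As drawn, from left to right, either reaction is a 1,3-shift of a silyl group from carbon to oxygen.

What stays the same in both: the ketone carbon C2, double-bonded to O3 and singly bonded to C9, and C9 as a methylene carbon carrying the silyl group through Si7. Each reactant is a ketone with a silylmethyl arm on one side of the carbonyl. The bond changes are common to both: Si7-O3 forms and Si7-C9 breaks, while C9-C2 rises to a double bond and C2-O3 drops to a single bond. On the other side of C2 each ketone has a second methylene carbon, unlabelled, also common to both. The one changed group hangs on that carbon. In the cyclopropyl member this group is a three-membered carbon ring, joined through one ring carbon. In the (methoxycarbonyl)methyl member it is a further methylene carbon bearing a methyl ester, and the ester stays as drawn on both sides of the arrow. The group stands one carbon away from C2 and on no atom that gains or loses a bond. Each product is a silyl enol ether: C9 is a terminal methylene double-bonded to C2, and C2 carries O3, which bears the silyl group, along with the unchanged side chain.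

The zero of both barriers is the reactant at its lowest located minimum; the energies at both levels rest on the geometries optimised at B3LYP-D3(BJ)/def2-SVP; no lower barrier is named where the two lie within 1.0 kcal/mol; electronic energy and the gas phase hold for every barrier here. The cyclopropyl member's barrier stands at 31.6 kcal/mol and the (methoxycarbonyl)methyl member's at 32.7 kcal/mol at B3LYP/def2-SVP; the cyclopropyl member's is the lower by 1.1 kcal/mol. The barriers at B3LYP-D3(BJ)/def2-SVP are 31.9 kcal/mol for the cyclopropyl member and 32.2 kcal/mol for the (methoxycarbonyl)methyl member; at 0.3 kcal/mol apart the two are too close to call. With the change of level the cyclopropyl member's barrier moves by +0.3 kcal/mol and the (methoxycarbonyl)methyl member's by -0.5 kcal/mol; the gap between the two, counted as the (methoxycarbonyl)methyl member's barrier less the cyclopropyl member's, changes from +1.1 kcal/mol to +0.3 kcal/mol, by 0.8 kcal/mol. For the 196 pairs counted in this class, which 185 reactions make up, a gap moves by 0.5 kcal/mol in the median where a barrier moves by 0.7 kcal/mol (sizes alone), and by 1.2 kcal/mol or less in eight pairs of ten; 139 of the pairs have a gap that is called at B3LYP/def2-SVP: at B3LYP-D3(BJ)/def2-SVP the order is kept in 109 of these, turned round in 2 and too close to call in 28; the count holds this pair too. When a further pair of the class is taken up, carry the gap over from B3LYP/def2-SVP to B3LYP-D3(BJ)/def2-SVP unchanged and allow 1.2 kcal/mol, which covers eight cases of ten; a single barrier moves further, though by less than twice as much: 0.7 kcal/mol in the median against 0.5 kcal/mol; these numbers leave aside how near either level comes to the truth. With 0.8 kcal/mol, the move of this pair's gap lies within the 1.2 kcal/mol that eight of ten keep; the order of the two is called at B3LYP/def2-SVP and too close to call at B3LYP-D3(BJ)/def2-SVP.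

How often such an estimate holds was counted on some computed cases of the class; for further cases it may hold less often.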